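This case begins with a forecaster who had the structures, the bonds that change, the level, the medium and the question in view. Energies, distances and charges of the calculation were hidden from it. The reaction as drawn was this: `COC(=O)Oc1cccc([C:7]#[N+:1][S-:3])c1.Cl[C:8]#[CH:9]>>COC(=O)Oc1cccc(-[c:7]2[n:1][s:3][c:8](Cl)[cH:9]2)c1`. As drawn, from left to right, this step is a 1,3-dipolar cycloaddition of a nitrile sulfide to an alkyne. Partner A is `COC(=O)Oc1cccc([C:7]#[N+:1][S-:3])c1`, which bears N1, S3 and C7, and partner B is `[CH:9]#[C:8]Cl`, which bears C8 and C9.

The drawing alone settles a good deal. Partner A carries its aryl group on C7, and that ring bears a methyl carbonate group at the meta position. N1 holds the formal positive charge, and S3 holds the formal negative charge. Partner B is a terminal alkyne with chlorine on C8 and hydrogen on C9. C7-C9 and S3-C8 are the two bonds that form. The product holds a five-membered ring.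

The forecaster reasoned that nitrile sulfides were unstable species with small frontier gaps and high intrinsic reactivity. It reasoned that the alkyne would be a modest partner for the dipole. The forecaster inferred a figure for the barrier from those two judgements. The forecaster expected a strongly exothermic step, since the product would gain an aromatic ring. It concluded that the transition state should be early and that its forming bonds should be long. The forecaster reasoned that sulfur was large and that its bond to carbon would be long even when complete. It concluded that S3-C8 should be clearly longer than C7-C9 at the saddle point.

The account now passes to the calculation, and its convention comes at the start: what follows is electronic energy at ωB97M-V/def2-TZVP on geometries from B3LYP-D3(BJ)/def2-SVP in the gas phase wherever nothing else is named, with each barrier counted from the complex of the two partners. The two minima at the ends of the path are related by a -85.1 kcal/mol reaction energy in electronic energy between the minima at the two ends of the path at ωB97M-V/def2-TZVP//B3LYP-D3(BJ)/def2-SVP in the gas phase. One reading of the climb is a barrier of 7.4 kcal/mol in electronic energy above the separated molecules at B3LYP-D3(BJ)/def2-SVP in the gas phase. The climb as counted in this account comes to a barrier of 17.2 kcal/mol in electronic energy above the complex of the two partners at ωB97M-V/def2-TZVP//B3LYP-D3(BJ)/def2-SVP in the gas phase. The blind forecast of 14.0 kcal/mol for the barrier in electronic energy above the complex of the two partners at ωB97M-V/def2-TZVP//B3LYP-D3(BJ)/def2-SVP in the gas phase came out 3.2 kcal/mol too low.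

The geometry of the saddle point comes next, one new bond at a time. The carbon-carbon bond reaches a C7-C9 distance of 1.44 Å at the product end of the path, and the calculation locates a C7-C9 distance of 2.31 Å at the transition state. The forecast of 2.25 Å for C7-C9 came out 0.06 Å too short, which counts as a hit. The carbon-sulfur bond reaches an S3-C8 distance of 1.74 Å at the product end of the path, and the optimised structure has an S3-C8 distance of 2.77 Å at the transition state. The forecast of 2.55 Å for S3-C8 came out 0.22 Å too short.

Reaching that geometry has a price for each molecule: the electronic distortion energy of partner A at B3LYP-D3(BJ)/def2-SVP in the gas phase, 12.1 kcal/mol, is larger than that of partner B, 9.2 kcal/mol. Set against those costs stands an electronic interaction energy of -13.8 kcal/mol between the two distorted partners at the transition state at B3LYP-D3(BJ)/def2-SVP in the gas phase. The frontier orbitals offer two pairings. The gap from the HOMO of partner A to the LUMO of partner B at B3LYP-D3(BJ)/def2-SVP, 6.7 eV, is larger than the gap from the HOMO of partner B to the LUMO of partner A at B3LYP-D3(BJ)/def2-SVP, 5.5 eV.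

Charge and bond order describe the same structure in other terms. The charges are IAO charges and the bond orders are of Wiberg's kind, in the IAO basis, at B3LYP-D3(BJ)/def2-SVP. Partner A has given up 0.07 e of charge at the transition state, and partner B has taken up 0.07 e of charge at the transition state. Along the path the bonds change in one stage. At the saddle point the two new bonds can be compared directly. The bond order of C7-C9 at the transition state, 0.22, and that of S3-C8, 0.20, are about the same. At the transition state, C7-C9 and S3-C8 are about equally far along, with a synchronicity of 0.98 at the transition state. On average the two forming bonds stand at 18% of their change in bond order at the transition state. On the position of the saddle point along the path, the blind forecast that the transition state would be early holds: the transition state is early.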